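Question: which bonds have to be made and broken in the step `COC[N+:1]([BH-:8](C)C)=[C:7](C)C>>COC[N:1]([B:8](C)C)[CH:7](C)C`, and what margin does this step give for a further step of its class?

As drawn, from left to right, this step is a hydride shift from boron to carbon in the Lewis adduct of a borane and an imine. The step starts from the Lewis adduct of the borane and the imine, and the B-N bond stays; the saddle point and the path are computed here for that adduct alone, in the gas phase.

The bond H8-C7 has to be made and the bond B8-H8 has to be broken. The reactant is one molecule in which B8 and N1 are joined. B8 carries a formal negative charge and bears two methyl groups and H8. N1 carries a formal positive charge and is bonded to B8, to the methylene carbon of a methoxymethyl group and, through a double bond, to C7. The ether oxygen of that group stands between its methylene carbon and a methyl group. C7 bears two methyl groups and no hydrogen. The product is one neutral molecule, an aminoborane. H8 passes from B8 to C7, and C7-N1 drops to a single bond. Both formal charges are gone. B8 has three neighbours in the product: N1 and two methyl carbons. C7 has four neighbours: N1, the former H8 and two methyl carbons, which makes it the central carbon of an isopropyl group on N1.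

The geometries come from B3LYP-D3(BJ)/def2-SVP and stay the same at both levels; the comparison is of electronic energies in the gas phase; by reaction energy is meant the difference between the reactant and the product, each at its lowest located minimum. For this step the calculation gives a reaction energy of -31.7 kcal/mol at B3LYP-D3(BJ)/def2-SVP and of -30.3 kcal/mol at B3LYP-D3(BJ)/def2-TZVP: a shift of +1.4 kcal/mol. For this class (90 counted steps), the shift has a median of +1.3 kcal/mol, eight of ten from +0.9 kcal/mol to +1.6 kcal/mol; this step is among those counted and lies inside that span. For a further step of this class, the reaction energy at B3LYP-D3(BJ)/def2-TZVP is estimated as the one at B3LYP-D3(BJ)/def2-SVP plus 1.3 kcal/mol, allowing 0.4 kcal/mol, as far as that span reaches from the median; such a margin covers the move from one level to the other and says nothing of the error left at the second. Applied to this step, the rule turns -31.7 kcal/mol into -30.4 kcal/mol (plus 1.3 kcal/mol), where B3LYP-D3(BJ)/def2-TZVP gives -30.3 kcal/mol, 0.1 kcal/mol away, inside the margin.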